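`[H]/N=C\[N:2]([C-:5]=[NH2+])/[C:4](C)=N\[H]`

Notes to self on the bond bookkeeping. C5-C4 forms and C4-N2 breaks. The group built on C4 carries a methyl group and an imine nitrogen, and it leaves N2 for the neighbouring carbon C5. That is a shift from one atom to the atom next door.

The reactant is `[H]/N=C\[N:2]([C-:5]=[NH2+])/[C:4](C)=N\[H]`. N2 holds three carbon substituents: the formimidoyl carbon, C4, and C5. C5 is drawn with a formal negative charge and a double bond to a positively charged amino nitrogen. The product is `[H]\N=C/[N:2]=[C:5](N)/[C:4](C)=N\[H]`. The formal charges are gone, C5 bears a plain amino group, and C5-N2 rises to a double bond. The whole step reads `[H]/N=C\[N:2]([C-:5]=[NH2+])/[C:4](C)=N\[H]>>[H]\N=C/[N:2]=[C:5](N)/[C:4](C)=N\[H]`.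

At the saddle point the reacting atoms N2, C4 and C5 form a ring of three atoms. C4 is the atom that moves, and the other two stay joined throughout.

The saddle point and the minima on both sides were optimised at one level only. Every other level is a single point on those same structures. Two things are open. How high is the barrier of this migration at each level? How far does each number stand from that of the geometry's own level?

Convention for the energies, noted a single time: the level is B3LYP-D3(BJ)/def2-SVP in the gas phase and the energies are given in electronic energy, unless something else is named; a barrier is counted from the minimum at the reactant end of the path.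

Barriers come next, starting from the geometry's own level. For the climb out of the reactant minimum I have a barrier in electronic energy above the minimum at the reactant end of the path at B3LYP-D3(BJ)/def2-SVP in the gas phase that comes to 34.6 kcal/mol. With the dispersion term taken off, the single points yield a barrier in electronic energy above the minimum at the reactant end of the path at B3LYP/def2-SVP//B3LYP-D3(BJ)/def2-SVP in the gas phase that comes to 34.1 kcal/mol. The next level on the same structures has a barrier in electronic energy above the minimum at the reactant end of the path at M06-2X/def2-TZVP//B3LYP-D3(BJ)/def2-SVP in the gas phase that comes to 35.3 kcal/mol. The fourth one returns a barrier in electronic energy above the minimum at the reactant end of the path at ωB97M-V/def2-TZVP//B3LYP-D3(BJ)/def2-SVP in the gas phase that comes to 36.5 kcal/mol.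

Reaction energies, in the same order of levels. Between the two end minima the calculation finds a reaction energy in electronic energy between the minima at the two ends of the path at B3LYP-D3(BJ)/def2-SVP in the gas phase that comes to -28.1 kcal/mol. Leaving out the dispersion term, I note a reaction energy in electronic energy between the minima at the two ends of the path at B3LYP/def2-SVP//B3LYP-D3(BJ)/def2-SVP in the gas phase that comes to -28.9 kcal/mol. Then comes a reaction energy in electronic energy between the minima at the two ends of the path at M06-2X/def2-TZVP//B3LYP-D3(BJ)/def2-SVP in the gas phase that comes to -25.7 kcal/mol. The remaining entry is a reaction energy in electronic energy between the minima at the two ends of the path at ωB97M-V/def2-TZVP//B3LYP-D3(BJ)/def2-SVP in the gas phase that comes to -25.8 kcal/mol.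

Now the shifts of the barrier against the geometry's own level. For the dispersion term, at B3LYP-D3(BJ)/def2-SVP, in electronic energy, the D3(BJ) dispersion term moves the barrier, counted from the minimum at the reactant end of the path, by 0.6 kcal/mol, which counts as about the same. Set against B3LYP-D3(BJ)/def2-SVP, M06-2X/def2-TZVP//B3LYP-D3(BJ)/def2-SVP moves the barrier, counted from the minimum at the reactant end of the path, by 0.7 kcal/mol, which counts as about the same, both in electronic energy in the gas phase. Set against B3LYP-D3(BJ)/def2-SVP, ωB97M-V/def2-TZVP//B3LYP-D3(BJ)/def2-SVP raises the barrier, counted from the minimum at the reactant end of the path, by 1.9 kcal/mol, both in electronic energy in the gas phase.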